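`[CH:9]#[N+:4][O-:6].COC(=O)[C:8](CO)=[CH2:5]`

Five atoms make up the ring in which everything happens: C9, N4 and O6 from `[CH:9]#[N+:4][O-:6]`, and C8 and C5 from `COC(=O)[C:8](CO)=[CH2:5]`. The three-atom partner carries a formal positive charge on N4 and a formal negative charge on O6, with C9 at one end bearing a hydrogen. In the alkene, C8 holds both the ester group and the hydroxymethyl group, while C5 is a plain methylene end. The product `COC(=O)[C@:8]1(CO)[CH:9]=[N:4][O:6][CH2:5]1` is a five-membered ring.

What has to change can be read off the drawings. C9-C8 forms, and O6-C5 forms. C9-N4 drops to a double bond, and C8-C5 drops to a single bond. Nothing breaks outright.

A sceptic has three things to ask. Does the path run through an intermediate, or is there one climb only? Where on that path does the transition state lie? And how far has each of the two new bonds come when the top is reached? None of this can be taken from a drawing, so conventions are needed before any number means anything. For the energies, the level is B3LYP-D3(BJ)/def2-SVP in the gas phase and the energies are given in electronic energy, unless something else is named; a barrier is counted from the complex of the two partners. For the bonds, bond orders are Wiberg bond orders in the IAO basis.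

Start with the shape of the whole. According to the calculation, the path runs in one stage. That leaves the two contacts across the gap as the thing to look at on the reactant side of the path: how close are C9 and C8, how close are O6 and C5, and what has it cost to stand there? The computed path shows that at 24% of the stretch of the path in which the bonds change the electronic energy at B3LYP-D3(BJ)/def2-SVP in the gas phase is 14.9 kcal/mol above the complex of the two partners, with C9-C8 at 2.39 Å (bond order 0.13), O6-C5 at 2.34 Å (0.16).

How high is the top itself? The saddle point stands for a 17.0 kcal/mol barrier in electronic energy above the complex of the two partners at B3LYP-D3(BJ)/def2-SVP in the gas phase. A sceptic asks at once whether a second method on the same geometry says the same, and that check returns an 18.6 kcal/mol barrier in electronic energy above the complex of the two partners at ωB97M-V/def2-TZVP//B3LYP-D3(BJ)/def2-SVP in the gas phase.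

Where does this top lie? In the calculation, the transition state comes at 38% of the stretch of the path in which the bonds change. Put as a verdict, judged by how far the bond changes have come, the transition state is early. As for the two new bonds there, O6-C5 and C9-C8 are about equally far along at the transition state.

What remains is the product side. The thing to inspect now is the same pair of contacts, together with the sign of the energy. The optimised path has it that at 77% of the stretch of the path in which the bonds change the electronic energy at B3LYP-D3(BJ)/def2-SVP in the gas phase is 3.8 kcal/mol below the complex of the two partners, with C9-C8 at 1.74 Å (bond order 0.79), O6-C5 at 1.86 Å (0.70).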